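`C[c:7]1[n:9][cH:2][cH:4][n:3][n:11]1.CO[C:1](C)=[CH2:10]>>CO[C@@:1]1(C)[C@H:4]2[CH:2]=[N:9][C@:7](C)([N:11]=[N:3]2)[CH2:10]1`

`C[c:7]1[n:9][cH:2][cH:4][n:3][n:11]1.C[C:1](C)=[CH2:10]>>C[C@:7]12[N:9]=[CH:2][C@H:4]([N:3]=[N:11]1)[C:1](C)(C)[CH2:10]2`

Taken from left to right as drawn, each of the two reactions is a Diels-Alder reaction of an azine with an alkene or allene. The methoxy member and the methyl member have the same azine on the left-hand side: a six-membered ring running C7, N9, C2, C4, N3, N11, with a methyl group on C7. Beside it stands an alkene whose double bond joins the methylene end C10 to C1. The right-hand side of each reaction is one bicyclic molecule, in which C7 and C4 are bridgeheads linked by three two-atom bridges: N9 and C2, N11 and N3, C10 and C1. Two bonds form, C7-C10 and C4-C1. The C10-C1 double bond drops to a single bond. Within the former ring, N11-N3 and N9-C2 are double bonds on the right-hand side, while C7-N11, N3-C4, C7-N9 and C2-C4 are single bonds. The changed group stands on C1: a methoxy group in the methoxy member, a methyl group in the methyl member, beside one further methyl group that both share. On the left-hand side this group sits on an alkene carbon whose bonds change; on the right-hand side it sits on that same atom C1, now bonded to C4 and C10.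

Neither the kind of energy nor the level changes: each number is an electronic reaction energy at B3LYP-D3(BJ)/def2-SVP; lower means more negative or less positive, and a lower member is named only where the two differ by more than 1.0 kcal/mol; one definition serves both members: right-hand side less left-hand side, taken between the separate, relaxed molecules of the two sides; the structures of reactants and products were optimised once, in the gas phase, and both media use them. In the gas phase, -7.5 kcal/mol is computed as the reaction energy of the methoxy member, -12.5 kcal/mol as that of the methyl member; the difference comes to 5.0 kcal/mol, and the lower value belongs to the methyl member. The reaction energies in a conductor-like polarizable continuum model of acetonitrile are -6.2 kcal/mol (the methoxy member) and -11.4 kcal/mol (the methyl member), so that the methyl member lies 5.2 kcal/mol lower. Subtracting the methoxy member's reaction energy from the methyl member's gives the energy of a formal exchange: the methyl member's reaction forwards, the methoxy member's backwards. As the medium changes, the methoxy member's reaction energy shifts by +1.3 kcal/mol, the methyl member's by +1.1 kcal/mol: the difference goes from -5.0 kcal/mol to -5.2 kcal/mol, a change of 0.2 kcal/mol. For 319 counted pairs from 277 reactions of the class, one reaction energy shifts by 1.5 kcal/mol and a pair's difference by 0.7 kcal/mol (median sizes); in eight pairs out of ten the difference changes by 1.3 kcal/mol at most; a lower member is named in the gas phase in 233 pairs; in the conductor-like model of acetonitrile that member stays lower in 207, gives way in none, and the call is too close in 26; the pairs counted for the class include this pair. Looking ahead to the next pair of this class, no correction is applied: the difference in the gas phase is taken over in the conductor-like model of acetonitrile, and eight times out of ten that misses by 1.3 kcal/mol or less; in 207 of the 233 ranked pairs the lower member stays the same; single reaction energies are shifted at least twice as much, 1.5 kcal/mol against 0.7 kcal/mol in the median; agreement between the two settings is counted; the accuracy of the continuum model is a separate matter. Carried over unchanged, this pair's difference would be off by 0.2 kcal/mol, within the 1.3 kcal/mol allowed; in the gas phase as in the conductor-like model of acetonitrile, the lower reaction energy belongs to the methyl member.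

How often such an estimate holds was counted on some computed cases of the class; for further cases it may hold less often.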